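Student: In `CC(=O)[N-:4]/[N+:1](C)=[N:7]/C.[CH:3]#[CH:6]>>CC(=O)[N:4]1[N:1](C)[N:7](C)[CH:3]=[CH:6]1`, which bonds have to be made and broken, and what is each molecule on the two sides?

Tutor: Two bonds have to be made, N7-C3 and N4-C6. As drawn, from left to right, this step is a 1,3-dipolar cycloaddition of an azimine to an alkyne. Take the left side atom by atom. The azimine is an open chain of three nitrogen atoms with N1 in the middle. N4 carries the formal negative charge and an acetyl group. N1 carries the formal positive charge and a methyl group. N7 is doubly bonded to N1 and carries a methyl group of its own. Its partner is acetylene, in which C3 and C6 are joined by a triple bond and each carries one hydrogen. On the right stands one neutral molecule, a five-membered ring of three nitrogen atoms and two carbon atoms. No bond breaks outright on the way there. N7-N1 drops to a single bond, and C3-C6 drops to a double bond, the one multiple bond of the ring. N4, N1 and N7 each have three single bonds in the product, and their formal charges are gone.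

By reaction energy is meant the difference between the separate, relaxed molecules of the two sides; one set of geometries, optimised at B3LYP-D3(BJ)/def2-SVP, serves both levels; the energies are electronic, in the gas phase. For this step the calculation gives a reaction energy of -61.2 kcal/mol at M06-2X/def2-TZVP and of -62.6 kcal/mol at ωB97M-V/def2-TZVP: the reaction energy shifts by -1.4 kcal/mol. Over 413 counted steps of this class, the shift has a median of -2.8 kcal/mol, eight of ten from -3.7 kcal/mol to -1.8 kcal/mol; among those counted, this step lies over that span. Given a further step of the class, its reaction energy at M06-2X/def2-TZVP less 2.8 kcal/mol stands for the one at ωB97M-V/def2-TZVP; the margin is 1.0 kcal/mol, that span's farthest reach from its median; that margin is on the change of level alone. For this step the rule yields -61.2 kcal/mol less 2.8 kcal/mol, that is -64.0 kcal/mol; the value computed at ωB97M-V/def2-TZVP is -62.6 kcal/mol; 1.4 kcal/mol apart, outside the margin.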